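Start with what sits at the reacting atoms in `C[N:2](C)[C:4][CH3:1]>>C[N:2](C)[CH:4]=[CH2:1]`: you find a dimethylamino group on C4 and three hydrogens on C1, one of them H1. As drawn, from left to right, this step is a 1,2-shift of hydrogen in a singlet carbene. What is the molecule on the left? It is the carbene: C4 is bonded to N2 and C1 alone, C1 is the carbon of a methyl group, and N2 carries two further methyl groups. And the molecule on the right? It is an amine with a vinyl group on its nitrogen: C4 is bonded to N2, C1 and the former H1, and C1 is a methylene end with two hydrogens. Which bonds are new on the product side? H1-C4 forms, and C1-C4 rises to a double bond. Which bond is gone? H1-C1 breaks: H1 passes from C1 to C4. Only the level of the energy changes: the geometries are those of B3LYP-D3(BJ)/def2-SVP; the energies are electronic, in the gas phase; reaction energies are differences between the reactant and the product, each at its lowest located minimum. This step's reaction energy reads -33.3 kcal/mol at M06-2X/def2-TZVP and -31.5 kcal/mol at ωB97M-V/def2-TZVP; the shift is +1.8 kcal/mol. Among the 117 steps counted for this class, the median shift is +2.5 kcal/mol and eight of ten fall between +1.8 kcal/mol and +3.1 kcal/mol; among those counted, this step lies at the lower end of that span. Given a further step of the class, add 2.5 kcal/mol to its reaction energy at M06-2X/def2-TZVP to estimate the one at ωB97M-V/def2-TZVP, usually to within 0.7 kcal/mol (how far the span above reaches from its median); the margin is on the shift between the two levels alone, not on how accurate either level is. Worked on this step, -33.3 kcal/mol plus 2.5 kcal/mol makes -30.8 kcal/mol, against -31.5 kcal/mol at ωB97M-V/def2-TZVP; the difference, 0.7 kcal/mol, is inside the margin.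

How often such an estimate holds was counted on some computed cases of the class; for further cases it may hold less often.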